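Look at the reacting atoms, and at what sits on them, in the step as drawn: `CC(C)/[C:3](C)=[S+:5]/[O-:6].COC(=O)[CH:2]=[CH2:9]>>COC(=O)[C@H:2]1[O:6][S:5][C@@:3](C)(C(C)C)[CH2:9]1`. The step drawn here, read from left to right, is a 1,3-dipolar cycloaddition of a sulfine (a thiocarbonyl oxide) to an alkene. What does C3 carry? A methyl group, an isopropyl group and a double bond to S5. That sulfur bears a formal positive charge and holds O6, which bears a formal negative charge; O6 is drawn on the same side of the C3-S5 double bond as the methyl group. And the alkene? Its two carbons are C2 and C9. C2 carries one hydrogen and a methyl ester group, joined through the carbonyl carbon of the ester, while C9 is a methylene end with two hydrogens. So you have one reactant with a three-atom chain, C3, S5 and O6, and one with a two-atom unit, C2 and C9. Which atoms meet? Read the labels across the arrow. C3, the carbon end of the chain, is joined to C9: C3-C9 forms. O6, the oxygen end, is joined to C2: O6-C2 forms. The drawn double bonds answer to these: C3-S5 drops to a single bond, and C9-C2 drops to a single bond. S5 and O6 are joined by a single line on both sides of the arrow. What is new in the product? A saturated five-membered ring of C2, O6, S5, C3 and C9, with the formal charges gone. C3 now bears its methyl and isopropyl groups beside S5 and C9, and C2 bears its hydrogen and ester group beside O6 and C9; each of these two carbons is drawn with a defined configuration. Counted from the separated molecules: electronic energies, gas phase, geometries from B3LYP-D3(BJ)/def2-SVP throughout. This step's barrier reads 19.3 kcal/mol at M06-2X/def2-TZVP and 19.4 kcal/mol at ωB97M-V/def2-TZVP, a move by +0.1 kcal/mol. In its class, 423 steps computed alike, the same change comes to +0.3 kcal/mol in the median and to between -0.3 kcal/mol and +0.8 kcal/mol in eight of ten: this step lies inside that span. A small median move, +0.3 kcal/mol: on a next step of this class computed alike allow for 0.6 kcal/mol around the barrier at M06-2X/def2-TZVP with the median added: so near the sum came to the barrier at ωB97M-V/def2-TZVP in eight of ten or more of these steps. Tried on this step: 19.6 kcal/mol expected, 19.4 kcal/mol found at ωB97M-V/def2-TZVP: off by 0.2 kcal/mol, inside the allowance.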